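Frontier orbital energies open the analysis of the step `C1COC([C:7]#[N+:6][S-:8])O1.[CH2:3]=[O:1]>>C1COC([C:7]2=[N:6][S:8][O:1][CH2:3]2)O1`. Partner A is `[S-:8][N+:6]#[C:7]C1OCCO1`, which bears N6, C7 and S8, and partner B is `[CH2:3]=[O:1]`, which bears O1 and C3. The calculation places the HOMO of partner A at -6.0 eV at B3LYP-D3(BJ)/def2-SVP and the LUMO of partner A at -0.7 eV at B3LYP-D3(BJ)/def2-SVP. Partner B has the HOMO of partner B at -7.4 eV at B3LYP-D3(BJ)/def2-SVP and the LUMO of partner B at -1.3 eV at B3LYP-D3(BJ)/def2-SVP. Which occupied orbital lies closer to the empty orbital of the other molecule? The gap from the HOMO of partner B to the LUMO of partner A at B3LYP-D3(BJ)/def2-SVP, 6.7 eV, is larger than the gap from the HOMO of partner A to the LUMO of partner B at B3LYP-D3(BJ)/def2-SVP, 4.7 eV. The step drawn here, read from left to right, is a 1,3-dipolar cycloaddition of a nitrile sulfide to a carbonyl group. This way round is one of two ways in which these two partners could add; calculation alone does not settle which way such partners take in an experiment.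

Partner A carries a formal positive charge on N6 and a formal negative charge on S8, and C7 bears a five-membered ring with two oxygen atoms. That ring stays on C7 in both structures, and none of its bonds changes in the drawing. Two bonds form, C7-C3 and S8-O1. C3-O1 drops to a single bond, and C7-N6, drawn triple on the left, is drawn double on the right. The product holds two five-membered rings. How long are the new bonds at the saddle point, and how far has each come?

The optimised structure has a single imaginary frequency of 401i cm-1 and 1.96 Å for C7-C3 and 2.54 Å for S8-O1 at the transition state. The finished ring has C7-C3 at 1.52 Å at the product end of the path and S8-O1 at 1.72 Å. Bond orders are Wiberg bond orders in the IAO basis and charges are IAO charges, at B3LYP-D3(BJ)/def2-SVP. In these terms the new bonds appear as C7-C3 with a bond order of 0.44 at the transition state and S8-O1 with a bond order of 0.26. The two forming bonds have made 37% of their change in bond order on average, and this is an early transition state. Along the path the bonds change in one stage. Which bond carries the motion across the saddle point? Of the stretching of the two forming bonds in the imaginary mode, C7-C3 makes up 85%.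

Which partner gives electrons on the way to this point? The path opens with a charge of -0.05 e on S8 at the reactant end of the path and reaches a charge of 0.22 e on S8 at the transition state. The oxygen of partner B goes from a charge of -0.33 e on O1 at the reactant end of the path to a charge of -0.43 e on O1 at the transition state.

How high is the climb, and where does the step end? Unless the sentence names something else, read every energy as electronic energy at ωB97M-V/def2-TZVP on geometries from B3LYP-D3(BJ)/def2-SVP in the gas phase and every barrier as measured from the separated molecules. The calculation arrives at a barrier of 13.1 kcal/mol above the separated molecules, in electronic energy at ωB97M-V/def2-TZVP//B3LYP-D3(BJ)/def2-SVP in the gas phase. The step ends with a reaction energy that comes to -33.5 kcal/mol between the separate, relaxed molecules of the two sides, in electronic energy at ωB97M-V/def2-TZVP//B3LYP-D3(BJ)/def2-SVP in the gas phase.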